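A blind forecast of this step starts from what can be seen: the structures, the bonds that change, the level of theory and the medium. No number of the calculation was visible to the forecaster. The reaction as drawn is `c1ccc([C:4]#[N+:9][S-:8])cc1.Br[C:7]#[CH:6]>>Br[c:7]1[c:4](-c2ccccc2)[n:9][s:8][cH:6]1`. The step drawn here, read from left to right, is a 1,3-dipolar cycloaddition of a nitrile sulfide to an alkyne. Partner A is `[S-:8][N+:9]#[C:4]c1ccccc1`, which bears C4, S8 and N9, and partner B is `[CH:6]#[C:7]Br`, which bears C6 and C7.

In partner A, N9 stands between C4 and S8, a triple bond joins C4 to N9, and C4 carries a phenyl group. N9 bears a formal positive charge and S8 a formal negative charge. In partner B, a triple bond joins C6 to C7, C7 bears the bromine atom and C6 bears the hydrogen atom. Two bonds form as drawn, C4-C7 and S8-C6. The product is a five-membered ring of one sulfur, one nitrogen and three carbon atoms. In that product C4 carries the phenyl group, C7 carries the bromine atom, and S8 is bonded to N9 and C6.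

The forecaster reasoned that the step should release a great deal of energy, because a new aromatic ring and two new bonds would replace two pi bonds. Such a driving force should place the transition state early, with both new bonds still long. The forecaster expected a moderate electronic barrier for this dipole and an electron-poor alkyne. It reasoned that bringing two molecules together should cost translational and rotational entropy, and that this loss would add to the barrier in free energy. The forecaster argued that C4-C7 should be the shorter contact because it would join carbon to carbon. It reasoned that S8-C6 would stay longer because sulfur would bring a much larger atom and a longer final bond. Both contacts should lie beyond their final bond lengths at the transition state.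

The calculation now takes over, beginning with the saddle point itself. The computed structure has a single imaginary frequency of 381i cm-1. C4-C7 makes up 79% of the stretching of the two forming bonds in the imaginary mode, and S8-C6 makes up 21% of the stretching of the two forming bonds in the imaginary mode.

The carbon-carbon contact comes next. The finished ring has a C4-C7 distance of 1.45 Å at the product end of the path. The optimised geometry has a C4-C7 distance of 2.39 Å at the transition state; the forecast of 2.25 Å for C4-C7 turned out 0.14 Å too short, which counts as a hit.

The sulfur end of the new ring is the second contact to examine. Here the product structure shows an S8-C6 distance of 1.72 Å at the product end of the path. The saddle point has an S8-C6 distance of 2.67 Å at the transition state; the forecast of 2.55 Å for S8-C6 turned out 0.12 Å too short, which counts as a hit.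

How far have the bonds come in electronic terms? The charges are IAO charges and the bond orders are of Wiberg's kind, in the IAO basis, at B3LYP-D3(BJ)/def2-SVP. The computed structure shows a C4-C7 bond order of 0.20 at the transition state and an S8-C6 bond order of 0.25. In the two triple bonds of the drawing it shows a C4-N9 bond order of 2.20 and a C7-C6 bond order of 2.59. Along the path the bonds change in one stage. C4-C7 has made 17% of its change in bond order at the transition state, and S8-C6 has made 20% of its change in bond order. At the transition state, S8-C6 and C4-C7 are about equally far along. On average the two forming bonds stand at 19% of their change in bond order at the transition state; the blind forecast that the transition state would be early holds: this is an early transition state.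

Energies come last, with the whole step ahead of its barrier. The level is ωB97M-V/def2-TZVP//B3LYP-D3(BJ)/def2-SVP in the gas phase, the energies are given in free energy (low modes after Grimme, 1 atm) and a barrier is counted from the separated molecules, unless something else is named. The overall change is a -73.8 kcal/mol reaction energy at ωB97M-V/def2-TZVP//B3LYP-D3(BJ)/def2-SVP in the gas phase, in free energy (low modes after Grimme, 1 atm), between the separate, relaxed molecules of the two sides.

What does it cost to bring the two partners into their shapes at the saddle point? The electronic distortion energy of partner A at B3LYP-D3(BJ)/def2-SVP in the gas phase, 11.8 kcal/mol, is larger than that of partner B, 10.7 kcal/mol. Against this cost stands an electronic interaction energy of -14.8 kcal/mol between the two distorted partners at the transition state at B3LYP-D3(BJ)/def2-SVP in the gas phase.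

One measure of the climb is a barrier of 7.8 kcal/mol at B3LYP-D3(BJ)/def2-SVP in the gas phase, in electronic energy, above the separated molecules. The second measure is a barrier of 22.5 kcal/mol at ωB97M-V/def2-TZVP//B3LYP-D3(BJ)/def2-SVP in the gas phase, in free energy (low modes after Grimme, 1 atm), above the separated molecules; the blind forecast of 24.0 kcal/mol for the barrier in free energy (low modes after Grimme, 1 atm) above the separated molecules at ωB97M-V/def2-TZVP//B3LYP-D3(BJ)/def2-SVP in the gas phase turned out 1.5 kcal/mol too high, which counts as a hit.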